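`CC1(C)[O:4][CH2:8]1>>CC1(C)[O+:4]=[C-:8]1.[H][H]` Among the ring oxygen, the ring carbon beside it and the two hydrogens of the methylene group, whose charge changes most toward the negative side on the way to the transition state? The reactant `CC1(C)[O:4][CH2:8]1` is a three-membered ring of one oxygen and two carbons; one ring carbon bears two methyl groups, its neighbour two hydrogens. The products are `CC1(C)[O+:4]=[C-:8]1`, which keeps the ring, and dihydrogen `[H][H]`. C8-H8a breaks, C8-H8b breaks and H8a-H8b forms. In the calculation, at the product end of the path the product molecules lie side by side in one complex.

In e, and in the order reactant end of the path, transition state, product end, the named atoms bear these IAO charges, at B3LYP-D3(BJ)/def2-SVP: O4 -0.41, -0.33, -0.23; C8 -0.07, -0.07, 0.01; H8a 0.13, -0.06, -0.02; H8b 0.12, 0.20, 0.01. Of the methylene group, the largest shift toward negative charge among the named atoms on the way to the transition state is H8a's: 0.19 e. H8a is one of the two hydrogens on the ring carbon next to the oxygen; in the reactant as drawn it is bonded to C8 alone, and in the products it is bonded to H8b alone, inside the dihydrogen molecule. Both hydrogens leave the same carbon, and the oxygen and the carbon with the methyl groups stay attached to that carbon in the ring.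

The Wiberg bond orders (IAO basis, at B3LYP-D3(BJ)/def2-SVP) of the bonds that change, again at the reactant end of the path, the transition state and the product end: H8a-H8b 0.00, 0.26, 0.99; C8-H8a 0.95, 0.60, 0.01; C8-H8b 0.95, 0.66, 0.01; C8-O4 0.95, 1.16, 1.51. Over the bonds that form or break (H8a-H8b, C8-H8a and C8-H8b), and not over those that only change their order, the synchronicity at the transition state comes to 0.91; at 1 all of them would have gone through the same share of their change in bond order. The Wiberg orders of an atom's own changing bonds, summed at the reactant end of the path, then at the transition state, then at the product end: H8a (H8a-H8b and C8-H8a): 0.95, 0.86, 1.00, with a value at the transition state that is neither its lowest nor its highest by as much as 0.10. For the departure of dihydrogen from the methylene carbon of the ring, the computed path has a 95.0 kcal/mol barrier in electronic energy above the minimum at the reactant end of the path at ωB97M-V/def2-TZVP//B3LYP-D3(BJ)/def2-SVP in the gas phase.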